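`COC(=O)C[Se:3]C.FC(F)(F)[C:7](=[O:4])[O:5][OH:1]`

Two bonds have to form in this case, Se3-O1 and H1-O4, and two have to break, O1-H1 and O1-O5. The reaction as drawn is `COC(=O)C[Se:3]C.FC(F)(F)[C:7](=[O:4])[O:5][OH:1]>>COC(=O)C[Se@@:3](C)=[O:1].FC(F)(F)[C:7]([OH:4])=[O:5]`. The step drawn here, read from left to right, is an oxidation of a selenide to the selenoxide by a peracid.

On the left, the selenium atom Se3 is bonded to two carbons, a methyl carbon and a methylene carbon that carries the ester group. In the peracid the chain runs from C7 through O5 to O1, and O1 holds H1; C7 also bears O4 by a double bond, and the trifluoromethyl group. On the right, O1 stands on Se3 as the oxygen of the selenoxide, and the former H1 stands on O4. One oxygen atom has therefore moved from the peracid to selenium, and H1 has moved from O1 to O4. As drawn, C7-O4 drops to a single bond and O5-C7 rises to a double bond. The structures alone leave open where the saddle point lies on this route, how far each bond has travelled there and in what sequence the changes run.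

For what follows, energies are given in electronic energy at B3LYP-D3(BJ)/def2-SVP in the gas phase and a barrier is counted from the complex of the two partners, unless something else is named. In the same way, the bond orders are of Wiberg's kind, in the IAO basis and the charges are IAO charges.

Where does the transition state lie? The transition state lies at 22% of the stretch of the path in which the bonds change. Se3, O1 and O5 are the atoms to look at next: at 22% of the stretch of the path in which the bonds change, the electronic energy at B3LYP-D3(BJ)/def2-SVP in the gas phase is 7.8 kcal/mol above the complex of the two partners, with Se3-O1 at 2.42 Å (bond order 0.32), H1-O4 at 1.95 Å (0.06), O1-H1 at 0.99 Å (0.78), O1-O5 at 1.70 Å (0.63). The climb to the transition state comes out as a barrier that comes to 7.8 kcal/mol above the complex of the two partners, in electronic energy at B3LYP-D3(BJ)/def2-SVP in the gas phase. Beside it stands a barrier that comes to 12.9 kcal/mol above the complex of the two partners, in electronic energy at ωB97M-V/def2-TZVP//B3LYP-D3(BJ)/def2-SVP in the gas phase.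

How far have the bond changes come at the transition state? Judged by how far the bond changes have come at the transition state, 17% on average (under 40% early, over 60% late), the transition state is early; the per cent of the stretch says where it lies on the way, which is another measure. Which of O1-O5 and H1-O4 is further along at that stage? At the transition state, O1-O5 is further along than H1-O4. And how do Se3-O1 and O1-H1 stand? At the transition state, Se3-O1 is further along than O1-H1.

Do the bonds change together or one after the other? Along the path O1-H1 lags behind O1-O5, and along the path Se3-O1 changes before H1-O4. Along the path H1-O4 and O1-H1 change together. Along the path the bonds change in one stage.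

At what point of the stretch does O1-O5 change? O1-O5 is half changed at 31% of the stretch of the path in which the bonds change. And the O1-H1 bond? O1-H1 is half changed at 95% of that stretch.

The hydrogen H1 between O1 and O4 is the atom to look at then: at 100% of the stretch of the path in which the bonds change, the electronic energy at B3LYP-D3(BJ)/def2-SVP in the gas phase is 18.8 kcal/mol below the complex of the two partners, with Se3-O1 at 1.72 Å (bond order 1.08), H1-O4 at 1.15 Å (0.55), O1-H1 at 1.41 Å (0.29), O1-O5 at 2.49 Å (0.01). At 100% of that stretch the path is not yet at its end: the energy there lies 25.7 kcal/mol above the minimum at the product end of the path. The calculation finds a reaction energy that comes to -44.5 kcal/mol between the minima at the two ends of the path, in electronic energy at B3LYP-D3(BJ)/def2-SVP in the gas phase.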